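`Fc1ccccc1[C:9]#[N+:4][O-:8].[CH:6]#[CH:2]`

The reacting carbon C9 carries a benzene ring with a fluorine on the ring carbon next door, and N4 and O8 sit beside it in a line, as the drawing shows: `Fc1ccccc1[C:9]#[N+:4][O-:8].[CH:6]#[CH:2]>>Fc1ccccc1-[c:9]1[n:4][o:8][cH:2][cH:6]1`. The partner `[CH:6]#[CH:2]` has just a hydrogen on each of C6 and C2. The step drawn here, read from left to right, is a 1,3-dipolar cycloaddition of a nitrile oxide to an alkyne. Two bonds form, C9-C6 and O8-C2. The product `Fc1ccccc1-c1ccon1` has a five-membered ring.

What would a chemist make of this before seeing any figures? The forecaster reasoned that nitrile oxides were intrinsically reactive dipoles. The forecaster expected an easy approach to the small acetylene. Both partners should need only limited distortion. Bending acetylene should still cost some energy. The aryl group on C9 should stabilise the dipole and add slightly to the climb. The ortho fluorine should matter little. For the overall energy, the forecaster argued that two weak pi bonds would give way to two sigma bonds. The new aromatic ring should release further energy, and the aryl conjugation in the reactant should take a little of that back.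

Now for the figures: unless something else is named, barriers are counted from the separated molecules and given in electronic energy, in the gas phase, at ωB97M-V/def2-TZVP//B3LYP-D3(BJ)/def2-SVP. The calculation gives this step a barrier of 14.4 kcal/mol at ωB97M-V/def2-TZVP//B3LYP-D3(BJ)/def2-SVP in the gas phase, in electronic energy, above the separated molecules. The blind forecast of 13.5 kcal/mol for the barrier in electronic energy above the separated molecules at ωB97M-V/def2-TZVP//B3LYP-D3(BJ)/def2-SVP in the gas phase came out 0.9 kcal/mol too low, which counts as a hit.

That figure is only the first of several for the same saddle point. Zero-point energy is the vibrational energy a molecule keeps even at absolute zero, which the bare electronic energy leaves out. Including it brings a barrier of 15.1 kcal/mol at ωB97M-V/def2-TZVP//B3LYP-D3(BJ)/def2-SVP in the gas phase, in electronic energy with zero-point energy, above the separated molecules. After that comes a barrier of 14.4 kcal/mol at ωB97M-V/def2-TZVP//B3LYP-D3(BJ)/def2-SVP in the gas phase, in enthalpy, above the separated molecules. The step then carries a barrier of 24.9 kcal/mol at ωB97M-V/def2-TZVP//B3LYP-D3(BJ)/def2-SVP in the gas phase, in free energy (harmonic, 1 atm), above the separated molecules. A different treatment of the soft vibrations gives a barrier of 25.2 kcal/mol at ωB97M-V/def2-TZVP//B3LYP-D3(BJ)/def2-SVP in the gas phase, in free energy (low modes after Grimme, 1 atm), above the separated molecules. Changing the standard state leaves a barrier of 23.4 kcal/mol at ωB97M-V/def2-TZVP//B3LYP-D3(BJ)/def2-SVP in the gas phase, in free energy (low modes after Grimme, 1 M), above the separated molecules.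

The starting point is a choice as well. The two partners also sit together as a complex at the reactant end of the path. From that minimum, the calculation finds a barrier of 18.5 kcal/mol at ωB97M-V/def2-TZVP//B3LYP-D3(BJ)/def2-SVP in the gas phase, in electronic energy, above the complex of the two partners. The free-energy counterpart is a barrier of 21.2 kcal/mol at ωB97M-V/def2-TZVP//B3LYP-D3(BJ)/def2-SVP in the gas phase, in free energy (harmonic, 1 atm), above the complex of the two partners.

What remains is where the step leads. The path has a reaction energy of -79.2 kcal/mol at ωB97M-V/def2-TZVP//B3LYP-D3(BJ)/def2-SVP in the gas phase, in electronic energy, between the minima at the two ends of the path. The overall change has a reaction energy of -86.0 kcal/mol at ωB97M-V/def2-TZVP//B3LYP-D3(BJ)/def2-SVP in the gas phase, in electronic energy, between the separate, relaxed molecules of the two sides. The blind forecast of -62.0 kcal/mol for the reaction energy in electronic energy between the separate, relaxed molecules of the two sides at ωB97M-V/def2-TZVP//B3LYP-D3(BJ)/def2-SVP in the gas phase came out 24.0 kcal/mol too high.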